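The bonds to break in `O=[S@:4]1[CH2:6][C:7](c2ccc(Cl)cc2)=[CH:9][CH2:8][O:5]1>>O=[S:4]=[O:5].Clc1ccc([C:7](=[CH2:6])[CH:9]=[CH2:8])cc1` are C6-S4 and C8-O5. No bond forms between atoms that start apart. The starting sultine `O=[S@:4]1[CH2:6][C:7](c2ccc(Cl)cc2)=[CH:9][CH2:8][O:5]1` is a ring of six atoms, running S4, C6, C7, C9, C8, O5 and back to S4, with the chlorophenyl group on C7 and a second oxygen double-bonded to S4. Cut the ring at the two marked bonds and two molecules come away: `O=S=O` and `C=CC(=C)c1ccc(Cl)cc1`. The step drawn here, read from left to right, is a retro-hetero-Diels-Alder loss of sulfur dioxide from a sultine to a diene.

Bookkeeping for later, read off the drawing. C6-C7 rises to a double bond. C9-C8 rises to a double bond. O5-S4 rises to a double bond. C7-C9 drops to a single bond. So C6 and C8 end up as the two methylene ends of the diene, with C7 and C9 as its inner carbons. The chlorophenyl group stays on C7 throughout. O5 stays on S4 and joins the second oxygen in the sulfur dioxide. At the transition state the reacting atoms form a ring of six atoms, and the shape is exo.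

Conventions for these notes: barriers are counted from the minimum at the reactant end of the path; unless something else is named they are given in electronic energy, in the gas phase, at B3LYP-D3(BJ)/def2-SVP. For the bonds, the bond orders are of Wiberg's kind, in the IAO basis and the charges are IAO charges.

Now along the path, keeping my eye on the two marked bonds. Where do C6-S4 and C8-O5 stand on the climb? At 23% of the stretch of the path in which the bonds change the electronic energy at B3LYP-D3(BJ)/def2-SVP in the gas phase is 15.4 kcal/mol above the minimum at the reactant end of the path, with C6-S4 at 2.16 Å (bond order 0.58), C8-O5 at 1.81 Å (0.60).

Where does the transition state lie? The transition state lies at 37% of the stretch of the path in which the bonds change. And how high is it? The climb to it comes out as a barrier of 18.0 kcal/mol in electronic energy above the minimum at the reactant end of the path at B3LYP-D3(BJ)/def2-SVP in the gas phase, beside a barrier of 23.0 kcal/mol in electronic energy above the minimum at the reactant end of the path at ωB97M-V/def2-TZVP//B3LYP-D3(BJ)/def2-SVP in the gas phase.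

Is this transition state early, central or late? Judged by how far the bond changes have come at the transition state, 54% on average (under 40% early, over 60% late), the transition state is central; the per cent of the stretch says where it lies on the way, which is another measure. The path runs in one stage.

Where do C6-S4 and C8-O5 stand on the other side of the transition state? At 97% of the stretch of the path in which the bonds change the electronic energy at B3LYP-D3(BJ)/def2-SVP in the gas phase is 8.9 kcal/mol above the minimum at the reactant end of the path, with C6-S4 at 2.78 Å (bond order 0.10), C8-O5 at 2.75 Å (0.03).

At 97% of that stretch the path is not yet at its end: the energy there lies 2.1 kcal/mol above the minimum at the product end of the path. The step has a 6.8 kcal/mol reaction energy in electronic energy between the minima at the two ends of the path at B3LYP-D3(BJ)/def2-SVP in the gas phase.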